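Student: In `C[C:9]1=[CH:8][CH:1]=[C:6]([N+](=O)[O-])[CH2:5][S:3](=O)(=O)[CH2:10]1>>C[C:9](/[CH:8]=[CH:1]\[C:6]([N+](=O)[O-])=[CH2:5])=[CH2:10].O=[S:3]=O`, what has to happen to the ring, and how far does the barrier move between two kinds of calculation?

Tutor: Two bonds have to break, C5-S3 and C10-S3, and the double bonds to be made are C5-C6, C1-C8 and C9-C10. As drawn, from left to right, this step is a cheletropic loss of sulfur dioxide from a 2,7-dihydrothiepine 1,1-dioxide to a hexa-1,3,5-triene whose middle double bond is cis along the chain.

Let us read the reactant slowly. It is a seven-membered ring with one sulfur, S3, which bears two oxygens and is joined to the methylene carbons C5 and C10. C6 bears a nitro group, C9 bears a methyl group, and C1 and C8 bear one hydrogen each. The ring's double bonds are drawn at C6-C1 and C8-C9, with the single bond C1-C8 between them. In the step, C6-C1 drops to a single bond, and C8-C9 drops to a single bond as well. S3 departs with its two oxygens as sulfur dioxide, the second product. The open chain now ends in two methylene groups: C5 on the carbon with the nitro group, C10 on the carbon with the methyl group.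

Electronic energies in the gas phase, barriers from the reactant at its lowest located minimum; both levels on geometries from B3LYP-D3(BJ)/def2-SVP. At B3LYP-D3(BJ)/def2-SVP this step's barrier is 20.5 kcal/mol, at B3LYP-D3(BJ)/def2-TZVP 25.8 kcal/mol: a move by +5.3 kcal/mol. The 109 steps of its class computed alike show +4.9 kcal/mol in the median for that change, eight of ten between +4.3 kcal/mol and +5.3 kcal/mol: this step lies at the upper edge of that span. What carries over to a next step computed alike is the barrier at B3LYP-D3(BJ)/def2-SVP plus the class's median, with an allowance of 0.6 kcal/mol, as an estimate of the barrier at B3LYP-D3(BJ)/def2-TZVP: it held in eight of ten or more of these steps. Taken as it is, this step's barrier at B3LYP-D3(BJ)/def2-SVP misses the one at B3LYP-D3(BJ)/def2-TZVP by 5.3 kcal/mol; with the median added it reads 25.4 kcal/mol and misses by 0.4 kcal/mol: within the allowance. This step is not among the 109 steps counted. This step's barrier is better taken from ωB97M-V/def2-TZVP, which on the same geometries gives 36.7 kcal/mol.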